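At the reactant end of the path stand two molecules: the azide `COC(=O)[N:9]=[N+:4]=[N-:8]` and the alkene `CCC(=O)/[CH:7]=[CH:1]/C`. The step as drawn is `COC(=O)[N:9]=[N+:4]=[N-:8].CCC(=O)/[CH:7]=[CH:1]/C>>CCC(=O)[C@H:7]1[N:8]=[N:4][N:9](C(=O)OC)[C@@H:1]1C`. As drawn, from left to right, this step is a 1,3-dipolar cycloaddition of an azide to an alkene.

I read the drawing the way I read any scheme, atom by atom. The azide is a chain of three nitrogens, N9, N4 and N8. N9 carries a methoxycarbonyl group, N4 in the middle has the positive formal charge, and N8 at the end has the negative one. In the alkene, C1 and C7 are joined by the double bond. C1 carries a methyl group. C7 carries a carbonyl group, with an ethyl group on the other side of that carbonyl.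

Now the product. Two bonds form: N9-C1 and N8-C7. No bond breaks outright. C1-C7 drops to a single bond, and so does N9-N4. N4-N8 is drawn double on both sides. The formal charges are gone from the drawn product, and N9, N4, N8, C7 and C1 make up a five-membered ring. The methoxycarbonyl group stays on N9, the methyl group on C1 and the carbonyl group on C7.

Unless something else is named, barriers are counted from the complex of the two partners and given in electronic energy, in the gas phase, at B3LYP-D3(BJ)/def2-SVP. By bond order is meant the Wiberg bond order in the IAO basis.

The two contacts to watch are N9-C1 and N8-C7. Once 25% of the stretch of the path in which the bonds change lies behind, the electronic energy at B3LYP-D3(BJ)/def2-SVP in the gas phase has come to 17.4 kcal/mol above the complex of the two partners; N9-C1 measures 2.27 Å (bond order 0.16), N8-C7 measures 2.48 Å (0.13).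

Where does the transition state lie? The transition state is reached at 43% of the stretch of the path in which the bonds change.

How high is it? For the climb, the calculation gives a 19.6 kcal/mol barrier above the complex of the two partners, in electronic energy at B3LYP-D3(BJ)/def2-SVP in the gas phase. Beside it stands a 23.4 kcal/mol barrier above the complex of the two partners, in electronic energy at ωB97M-V/def2-TZVP//B3LYP-D3(BJ)/def2-SVP in the gas phase.

How far have the two forming bonds come at that point? At the transition state the two forming bonds stand, on average, at 33% of their change in bond order; under 40% counts as early and over 60% as late, so it is early; the per cent of the stretch measures something else, the place on the way.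

At the transition state the reacting atoms form a ring of five atoms, and the shape is s-cis: the non-reacting carbonyl group on C7 has its oxygen on the same side of its bond to C7 as the double bond C1-C7.

Along the path the bonds change in one stage.

On the other side of the transition state, the atoms to look at are still N9, C1, N8 and C7. Once 77% of the stretch of the path in which the bonds change lies behind, the electronic energy at B3LYP-D3(BJ)/def2-SVP in the gas phase has come to 5.8 kcal/mol above the complex of the two partners; N9-C1 measures 1.74 Å (bond order 0.75), N8-C7 measures 1.86 Å (0.72).

From the point at 77% of that stretch the energy has 24.7 kcal/mol yet to fall to the minimum at the product end of the path. The step as a whole has a reaction energy of -18.9 kcal/mol between the minima at the two ends of the path, in electronic energy at B3LYP-D3(BJ)/def2-SVP in the gas phase.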